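What sits on the reacting atoms of `C[C@@]1(CO)C[C@H:7]2[CH:9]=[N:3][C@@H:2]1[N:5]=[N:6]2>>C[C@@]1(CO)C[CH:7]=[CH:9][N:3]=[CH:2]1.[N:6]#[N:5]`? C2 bears one hydrogen and is bonded to N3, to N5 and to a quaternary carbon that carries a methyl group and a hydroxymethyl group. C7 bears one hydrogen and is bonded to N6, to C9 and to a methylene group, and that methylene group is bonded to the same quaternary carbon. C9 bears one hydrogen, while N3, N5 and N6 bear none. The hydroxyl group ends the hydroxymethyl arm and is bonded to no reacting atom.

How are these atoms connected? C2 and C7 are the two bridgeheads of a bicyclic skeleton. Three bridges of two atoms each run between them: the azo bridge of N5 and N6, the imine bridge of N3 and C9, and the carbon bridge of the quaternary carbon and the methylene group. Any two of the bridges, with the bridgeheads, make up a six-membered ring.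

What has to change at the azo bridge? It leaves as dinitrogen, `[N:6]#[N:5]`. To free it, C7-N6 breaks and N5-C2 breaks. In the same step N6-N5 rises to a triple bond.

What becomes of the skeleton left behind? It is the single six-membered ring of `C[C@]1(CO)[CH:2]=[N:3][CH:9]=[CH:7]C1`, made up of C2, N3, C9, C7, the methylene group and the quaternary carbon. C7-C9 rises to a double bond, C2-N3 rises to a double bond, and N3-C9 drops to a single bond. The ring of the product thus has two double bonds linked through N3. The quaternary carbon keeps its methyl and hydroxymethyl groups and stands next to C2 as it did in the reactant. No bond forms between atoms that were unbonded in the reactant.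

How high is the barrier to this loss of dinitrogen?

No structure was relaxed in a solvent: each number there rests on single points at the gas-phase geometries and is set against the gas phase; energies are electronic, at B3LYP-D3(BJ)/def2-SVP, the barrier counted from the minimum at the reactant end of the path; 0.5 kcal/mol or less counts as about the same. In the calculation the step has a barrier of 7.9 kcal/mol in the gas phase. Acetonitrile raises the barrier by 1.8 kcal/mol in the conductor-like model and raises it by 2.3 kcal/mol in SMD. Toluene raises the barrier by 1.0 kcal/mol in the conductor-like model and raises it by 1.2 kcal/mol in SMD. Acetonitrile leaves the barrier 0.8 kcal/mol above where toluene leaves it, both in the conductor-like model.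

By charge is meant the IAO charge. The labelled atoms are the bridgeheads C2 and C7, the imine atoms N3 and C9 and the azo nitrogens N5 and N6, and at them C7-N6 breaks, N5-C2 breaks, C7-C9 rises to a double bond, C2-N3 rises to a double bond, N6-N5 rises to a triple bond and N3-C9 drops to a single bond. The labelled atoms bear about as much charge, whatever its sign, at the transition state as at the reactant end of the path: within 0.10 e. Of every 100 of the 8,461 steps computed alike whose labelled atoms bear about as much charge, signs aside, at the transition state, within 0.10 e, acetonitrile in the conductor-like model lowers the barrier in 54, leaves it about the same in 33 and raises it in 13: this step is one of the 13 with the higher barrier; in SMD acetonitrile raises this step's barrier.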